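Which bonds have to be made and which broken between the labelled atoms of `Cl[C:6]1=[CH:2][CH:3]=[CH:5]C1.C[CH:1]=[O:4]>>C[C@H:1]1[C@H:5]2C[C@:6](Cl)([CH:2]=[CH:3]2)[O:4]1`? The step drawn here, read from left to right, is a hetero-Diels-Alder reaction of a diene with a heterodienophile.

Two bonds form: C5-C1 and C6-O4. None breaks outright. The other four bonds on the list change order: C3-C2 rises to a double bond, C5-C3 drops to a single bond, C2-C6 drops to a single bond, and C1-O4 drops to a single bond.

What is the diene? It is `Cl[C:6]1=[CH:2][CH:3]=[CH:5]C1`, a cyclopentadiene with a chlorine atom on C6. Its ring of five atoms holds the double bonds C6=C2 and C3=C5, and an unlabelled methylene group links C5 back to C6. The two ends of the diene are therefore different: C6 bears the chlorine, whereas C5 bears a hydrogen. C2 and C3, in the middle, each bear one hydrogen.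

What is the heterodienophile? It is acetaldehyde, `C[CH:1]=[O:4]`. Its double bond joins C1 to O4, and C1 bears a methyl group and a hydrogen. The new bonds pair the carbon end of this group with C5 and its oxygen end with the chlorine-bearing C6.

What shape does the transition state have? It is exo, and there the reacting atoms make a ring of six atoms.

What is new in the product, `C[C@H:1]1[C@H:5]2C[C@:6](Cl)([CH:2]=[CH:3]2)[O:4]1`? C5 and C6 are now bridgeheads of a bicycle, joined by three bridges: the methylene group, the alkene C2 and C3, and the pair O4 and C1. C6 keeps its chlorine and now bears the ring oxygen as well. C1 keeps its methyl group and hydrogen.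

Gas phase, electronic energies, barriers from the separated molecules; the geometries come from B3LYP-D3(BJ)/def2-SVP.

18.9 kcal/mol at B3LYP-D3(BJ)/def2-SVP, 22.3 kcal/mol at B3LYP-D3(BJ)/def2-TZVP: this step's barrier moves by +3.4 kcal/mol between the two. The class's own record, 638 steps computed alike: a median move of +3.9 kcal/mol, eight of ten from +3.0 kcal/mol to +4.9 kcal/mol: this step lies inside that span. The barrier at B3LYP-D3(BJ)/def2-SVP with the class's median added came within 1.0 kcal/mol of the barrier at B3LYP-D3(BJ)/def2-TZVP in eight of ten or more of these steps: allow for as much on a next step of the class. Tried on this step: 22.8 kcal/mol expected, 22.3 kcal/mol found at B3LYP-D3(BJ)/def2-TZVP: off by 0.5 kcal/mol, inside the allowance.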